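A: In `Clc1ccccc1[C:6]1=[CH:3][C@H:5]([B:8]2OCCO2)[CH:7]=[CH:2]1`, C5 carries the boryl group and one hydrogen. Its ring neighbours are C3 and C7. The ortho-chlorophenyl group sits on C6, which is bonded to C3 and C2 and lies opposite C5. The boron also carries two oxygens, tied back into a ring of their own.

B: What does the drawing ask of those atoms?

A: Here is the whole change: `Clc1ccccc1[C:6]1=[CH:3][C@H:5]([B:8]2OCCO2)[CH:7]=[CH:2]1>>Clc1ccccc1[C:6]1=[CH:2][C@@H:7]([B:8]2OCCO2)[CH:5]=[CH:3]1`. B8-C5 breaks and B8-C7 forms. C5-C3 and C2-C6 each rise to a double bond, while C7-C2 and C6-C3 each drop to a single bond.

As drawn, from left to right, this step is a [1,5]-sigmatropic shift of a boryl group around a cyclopentadiene ring.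

The two sides of this step are mirror images of one molecule, which a drawing without stereo marks does not show: the step is degenerate.

B: What would one expect from the structures alone?

A: The forecaster reasoned that the empty orbital on boron can interact with the ring's pi system at the transition state. It argued that lone-pair donation from the ester oxygens should dampen that orbital. The barrier should then exceed that of a bare dialkylboryl group and stay well below that of a hydrogen or alkyl shift. The forecaster expected an easy step that still has a barrier. The aryl group should stay on C6 and remain conjugated with a double bond on both sides. The forecaster concluded that the two isomers should be nearly equal in energy.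

B: Then let us have the climb itself. What are the terms of the count?

A: We fix them now: the level is ωB97M-V/def2-TZVP//B3LYP-D3(BJ)/def2-SVP in the gas phase, the energies are given in electronic energy and a barrier is counted from the reactant at its lowest located minimum, unless something else is named. The saddle point lies at a barrier that comes to 13.6 kcal/mol in electronic energy above the reactant at its lowest located minimum at ωB97M-V/def2-TZVP//B3LYP-D3(BJ)/def2-SVP in the gas phase.

The blind forecast of 20.0 kcal/mol for the barrier in electronic energy above the reactant at its lowest located minimum at ωB97M-V/def2-TZVP//B3LYP-D3(BJ)/def2-SVP in the gas phase was 6.4 kcal/mol too high.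

B: That is the bare electronic figure. What comes next?

A: Zero-point energy comes next, the vibrational energy that a molecule keeps even in its lowest vibrational state. With it, the step has a barrier that comes to 12.9 kcal/mol in electronic energy with zero-point energy above the reactant at its lowest located minimum at ωB97M-V/def2-TZVP//B3LYP-D3(BJ)/def2-SVP in the gas phase.

B: And with thermal terms?

A: Enthalpy gives a barrier that comes to 12.5 kcal/mol in enthalpy above the reactant at its lowest located minimum at ωB97M-V/def2-TZVP//B3LYP-D3(BJ)/def2-SVP in the gas phase. The free energy gives a barrier that comes to 14.4 kcal/mol in free energy (harmonic, 1 atm) above the reactant at its lowest located minimum at ωB97M-V/def2-TZVP//B3LYP-D3(BJ)/def2-SVP in the gas phase.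

B: What about the low modes?

A: Their treatment gives a barrier that comes to 13.7 kcal/mol in free energy (low modes after Grimme, 1 atm) above the reactant at its lowest located minimum at ωB97M-V/def2-TZVP//B3LYP-D3(BJ)/def2-SVP in the gas phase.

B: And the standard state?

A: For the harmonic case, the step has a barrier that comes to 14.4 kcal/mol in free energy (harmonic, 1 M) above the reactant at its lowest located minimum at ωB97M-V/def2-TZVP//B3LYP-D3(BJ)/def2-SVP in the gas phase. With the low modes treated as before, it has a barrier that comes to 13.7 kcal/mol in free energy (low modes after Grimme, 1 M) above the reactant at its lowest located minimum at ωB97M-V/def2-TZVP//B3LYP-D3(BJ)/def2-SVP in the gas phase.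

B: Can the count start elsewhere?

A: The end of the path is a starting point of its own. From there the calculation has a barrier that comes to 13.6 kcal/mol in electronic energy above the minimum at the reactant end of the path at ωB97M-V/def2-TZVP//B3LYP-D3(BJ)/def2-SVP in the gas phase.

B: Where does the step lead?

A: The path shows a reaction energy that comes to 0.4 kcal/mol in electronic energy between the minima at the two ends of the path at B3LYP-D3(BJ)/def2-SVP in the gas phase. The step has a reaction energy that comes to 0.7 kcal/mol in electronic energy between the minima at the two ends of the path at ωB97M-V/def2-TZVP//B3LYP-D3(BJ)/def2-SVP in the gas phase. The two isomers show a reaction energy that comes to 0.7 kcal/mol in electronic energy between the reactant and the product, each at its lowest located minimum at ωB97M-V/def2-TZVP//B3LYP-D3(BJ)/def2-SVP in the gas phase.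

The blind forecast of 0.0 kcal/mol for the reaction energy in electronic energy between the reactant and the product, each at its lowest located minimum at ωB97M-V/def2-TZVP//B3LYP-D3(BJ)/def2-SVP in the gas phase was 0.7 kcal/mol too low, which counts as a hit.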